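Only the structures of the step lay before the forecaster, with the bonds that change, the level and the medium; no computed energy or length was at hand. The reaction as drawn is `c1cc(ccc1)C(=C)N(C(CCl)=O)[c:3]1c(OC)cc[cH:7][cH:8]1.[CH3:6]>>C(C(=O)N(C(=C)c1ccccc1)[C:3]1[C@@H:8]([CH3:6])[CH:7]C=CC=1OC)Cl`. The step is an addition of a small carbon radical to a ring carbon of a six-membered aromatic ring. The new bond C8-C6 forms at a ring carbon that bears hydrogen. C8 is bonded to C7 and to C3, and C3 carries the nitrogen. The methoxy group stands on the other ring neighbour of C3. In the product as drawn, C8 bears the methyl group, C8-C7 and C3-C8 are single bonds, and the unpaired electron is placed on C7.

The forecaster reasoned that the ring would give up its aromatic character. It reasoned that the step should still be exothermic, with a strong carbon-carbon sigma bond gained and the unpaired electron spread over three ring positions. It thought the methyl radical small and nearly neutral in polarity, so it expected mild substituent effects. The forecaster judged that spin on C3 would gain slight help from the attached nitrogen, and it expected a small penalty from the substituent beside C8 to cancel that help. The electronic barrier should therefore be close to that of plain benzene. The forecaster argued that bringing two separate species together should cost much translational and rotational entropy, which would add considerably to the free energy barrier. It concluded that an exothermic step of this kind should have an early transition state, and it expected the forming C8-C6 bond to be long there.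

In what follows, counting starts at the separate molecules, with gas-phase free energy (Grimme's treatment of low modes, 298 K, 1 atm). The origin of both energies and geometries is OrbMol v2, a neural network potential.

The balance of the step is a -3.9 kcal/mol reaction energy between the separated, relaxed molecules of both sides. For the height of the step, the computation gives a barrier that comes to 20.4 kcal/mol; the blind guess of 18.0 kcal/mol for the barrier lies 2.4 kcal/mol under the calculated value. The path was followed from a single initial conformer.

Next come the ring bonds around C8. The reactant has C8-C7 measuring 1.39 Å at the reactant end and C3-C8 measuring 1.38 Å at the reactant end. The transition state shows C8-C7 of length 1.41 Å in the transition structure and C3-C8 measuring 1.41 Å at the saddle. The computed product has C8-C7 at 1.49 Å at the path's end and C3-C8 measuring 1.50 Å at the path's end, with C8-C6 of length 1.54 Å at the product end of the path. The new bond at the saddle point remains the final question, and the optimised structure has C8-C6 of length 2.18 Å at the saddle point. The guess of 2.29 Å for C8-C6 is 0.11 Å longer than the calculated value. The potential approximates ωB97M-V with def2-TZVPD. To agree with DFT on like steps, the energy of the separated reactants was raised by four tenths of a kcal/mol.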